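`COC(OC)[C@@H:2]([C:1]#[CH:9])[O:7][CH:4]=[CH2:5]`

A: Start with the ring of atoms in which the bonds change: C5, C4, O7, C2, C1, C9. In `COC(OC)[C@@H:2]([C:1]#[CH:9])[O:7][CH:4]=[CH2:5]` five links of that chain are already there, from the vinyl end C5 through O7 to the alkyne end C9.
B: And the sixth link?
A: C5-C9 forms. Across the ring, O7-C2 breaks. At the saddle point the reacting atoms form a ring of six atoms.
B: What happens to the four bonds in between?
A: C4-O7 rises to a double bond, which gives the aldehyde. C5-C4 drops to a single bond. C2-C1 rises to a double bond, and the triple bond C1-C9 goes to a double one, so C1 becomes the middle carbon of an allene. The product is `COC(OC)[CH:2]=[C:1]=[CH:9][CH2:5][CH:4]=[O:7]`. The dimethyl acetal group on C2 is drawn the same on both sides.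
B: Where do the geometries come from?
A: The saddle point and the minima on both sides were optimised at B3LYP-D3(BJ)/def2-SVP; every other level is a single point on those structures.
B: Then two questions are open. How does the barrier differ at each of the other levels? And how high is it at each?
A: A convention before any energy: energies are given in electronic energy at B3LYP-D3(BJ)/def2-SVP in the gas phase, unless something else is named, and a barrier is counted from the reactant at its lowest located minimum.
B: Begin with the shifts. Take away the dispersion term and keep the rest of the name.
A: For that, in electronic energy in the gas phase, the change from B3LYP-D3(BJ)/def2-SVP to B3LYP/def2-SVP//B3LYP-D3(BJ)/def2-SVP raises the barrier, counted from the reactant at its lowest located minimum, by 2.3 kcal/mol.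
B: Now keep the name with its dispersion term and exchange the basis set.
A: Here, in electronic energy in the gas phase, the change from B3LYP-D3(BJ)/def2-SVP to B3LYP-D3(BJ)/6-31G(d)//B3LYP-D3(BJ)/def2-SVP lowers the barrier, counted from the reactant at its lowest located minimum, by 2.7 kcal/mol.
B: Next the remaining level with that second basis set.
A: In that case, in electronic energy in the gas phase, the change from B3LYP-D3(BJ)/def2-SVP to M06-2X/6-31G(d)//B3LYP-D3(BJ)/def2-SVP raises the barrier, counted from the reactant at its lowest located minimum, by 3.6 kcal/mol.
B: Back to the geometry's basis set, with another name in front.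
A: There, in electronic energy in the gas phase, the change from B3LYP-D3(BJ)/def2-SVP to PBE0-D3(BJ)/def2-SVP//B3LYP-D3(BJ)/def2-SVP moves the barrier, counted from the reactant at its lowest located minimum, by 0.4 kcal/mol, which counts as about the same.
B: And the one level with the triple-zeta basis set?
A: For this level, in electronic energy in the gas phase, the change from B3LYP-D3(BJ)/def2-SVP to ωB97X-D/def2-TZVP//B3LYP-D3(BJ)/def2-SVP raises the barrier, counted from the reactant at its lowest located minimum, by 4.9 kcal/mol.
B: So how high is the barrier itself, level by level?
A: Across the levels, on the geometries optimised at B3LYP-D3(BJ)/def2-SVP, the saddle point's and those of the minima on both sides, the barrier in electronic energy above the reactant at its lowest located minimum in the gas phase comes to 26.1 kcal/mol at B3LYP-D3(BJ)/def2-SVP, 28.4 kcal/mol at B3LYP/def2-SVP, 23.4 kcal/mol at B3LYP-D3(BJ)/6-31G(d), 29.7 kcal/mol at M06-2X/6-31G(d), 26.5 kcal/mol at PBE0-D3(BJ)/def2-SVP and 31.1 kcal/mol at ωB97X-D/def2-TZVP.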